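`FC(F)(F)[C:7]#[N+:4][O-:5].FC(F)(F)/[N:1]=[CH:3]/c1ccccc1>>FC(F)(F)[C:7]1=[N:4][O:5][C@H:3](c2ccccc2)[N:1]1C(F)(F)F`

`C=C[C:7]#[N+:4][O-:5].FC(F)(F)/[N:1]=[CH:3]/c1ccccc1>>C=C[C:7]1=[N:4][O:5][C@H:3](c2ccccc2)[N:1]1C(F)(F)F`

The two reactions shown share their class: either one, taken from left to right as drawn, is a 1,3-dipolar cycloaddition of a nitrile oxide to an imine.

The trifluoromethyl member and the vinyl member start from the same imine: a trifluoromethyl group on N1, a phenyl ring and a hydrogen on C3, and a double bond between N1 and C3. Beside the imine, each left-hand side has a nitrile oxide, a chain of C7, N4 and O5 with a triple bond between C7 and N4, a plus charge on N4 and a minus charge on O5. Each right-hand side is a single molecule built on a five-membered ring, which runs C7, N4, O5, C3, N1 and back to C7. Two new bonds close that ring: C7-N1 and O5-C3. Two bonds of the left-hand side are gone in their old form: C7-N4 drops to a double bond, and N1-C3 drops to a single bond. The charges on N4 and O5 are gone as well.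

One group separates the two members, and that is the group on C7: a trifluoromethyl group in the trifluoromethyl member, a vinyl group in the vinyl member. C7 is itself an atom whose bonds change, so this group sits directly on a reacting atom on both sides of the arrow. On the right-hand side, it hangs on the ring carbon bonded to N4 and N1.

In the solvent model no structure is relaxed again: reactants and products stand as optimised in the gas phase; a difference of 1.0 kcal/mol or less is too close to call; above that, the lower reaction energy is the more negative or less positive one; the four reaction energies are electronic energies, computed at B3LYP-D3(BJ)/def2-SVP; right-hand side less left-hand side, taken between the separate, relaxed molecules of the two sides: that is either member's reaction energy.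

For the reaction energy in the gas phase the calculation returns -34.5 kcal/mol for the trifluoromethyl member and -31.5 kcal/mol for the vinyl member: a difference of 3.0 kcal/mol, and the trifluoromethyl member lies lower.

In a conductor-like polarizable continuum model of toluene the trifluoromethyl member shows a reaction energy of -34.0 kcal/mol, the vinyl member one of -30.1 kcal/mol: a difference of 3.9 kcal/mol, and the trifluoromethyl member lies lower.

Run the vinyl member's reaction forwards and the trifluoromethyl member's backwards, on paper: the energy of that exchange is the vinyl member's reaction energy less the trifluoromethyl member's.

On going from the gas phase to the conductor-like model of toluene the reaction energy of the trifluoromethyl member shifts by +0.5 kcal/mol, the one of the vinyl member by +1.4 kcal/mol: the difference goes from +3.0 kcal/mol to +3.9 kcal/mol, a change of 0.9 kcal/mol.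

The count for this class covers 79 pairs built from 66 reactions: this change of medium shifts a reaction energy by 0.4 kcal/mol and the difference within a pair by 0.4 kcal/mol, median sizes; in eight pairs out of ten the difference changes by at most 0.8 kcal/mol; for the 66 pairs that can be ranked in the gas phase, the ranking in the conductor-like model of toluene is the same in 65, reversed in none and too close to call in 1; this pair was itself counted.

Given a further pair from this class, no correction is applied: the difference in the gas phase is taken over in the conductor-like model of toluene, and eight times out of ten that misses by 0.8 kcal/mol or less; the ranking is kept in 65 of 66 ranked pairs; here the difference is no steadier than a single reaction energy, whose median shift is 0.4 kcal/mol against 0.4 kcal/mol; what is measured is the change of medium, not the error of the continuum model.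

This pair's own difference changes by 0.9 kcal/mol between the two settings, outside the rule's 0.8 kcal/mol; the ranking is the same both times: the trifluoromethyl member lies lower in the gas phase and in the conductor-like model of toluene.

How often such an estimate holds was counted on some computed cases of the class; for further cases it may hold less often.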